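`C/[N:7]=[N+:5](\C)[N-:4]C(=O)C(F)(F)F.C[CH:9]=[CH2:1]>>C[N:7]1[N:5](C)[N:4](C(=O)C(F)(F)F)[C@@H:9](C)[CH2:1]1`

`COC(=O)C[N-:4]/[N+:5](C)=[N:7]/C.C[CH:9]=[CH2:1]>>COC(=O)C[N:4]1[N:5](C)[N:7](C)[CH2:1][C@@H:9]1C`

Each of the two reactions drawn here, read from left to right, is a 1,3-dipolar cycloaddition of an azimine to an alkene.

Same in both: the alkene partner, propene, and the azimine core. Propene has its double bond between C1, the methylene end, and C9, which carries the methyl group. The azimine is an open chain of three nitrogens, N7, N5 and N4, drawn with a double bond N7-N5, the formal positive charge on N5 and the formal negative charge on N4; N7 and N5 each carry a methyl group. Two bonds form in both reactions: N7-C1 and N4-C9. Nothing is drawn as breaking outright; N7-N5 and C1-C9 each drop to a single bond. The one change is the group on N4, an atom that gains a bond. The trifluoroacetyl member has a carbonyl carbon bonded straight to N4, and that carbonyl carries a trifluoromethyl group. The (methoxycarbonyl)methyl member has a methylene carbon on N4, and the methyl ester sits on that methylene. Each product is a neutral, saturated five-membered ring of N4, N5, N7, C1 and C9, with methyl groups on N5, N7 and C9 and the varied group on N4.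

Either member's barrier starts from the separated molecules; the barriers are given at B3LYP-D3(BJ)/def2-SVP, in the gas phase, all of them; the geometries come from B3LYP-D3(BJ)/def2-SVP for both kinds of energy, the harmonic frequencies from the same level; gaps of 1.0 kcal/mol or less are left uncalled; a free energy here means 298.15 K and an ideal gas at 1 atm for every molecule; at the saddle point the two molecules move as one: of two molecules' translation and rotation only one molecule's is left, and the free energy counts that loss where the electronic energy does not.

In electronic energy the calculation gives 4.5 kcal/mol for the trifluoroacetyl member and 19.5 kcal/mol for the (methoxycarbonyl)methyl member; the trifluoroacetyl member's is the lower by 15.0 kcal/mol.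

In free energy one finds a barrier of 20.3 kcal/mol for the trifluoroacetyl member and of 33.6 kcal/mol for the (methoxycarbonyl)methyl member: the trifluoroacetyl member has the lower barrier, by 13.3 kcal/mol.

From electronic energy to free energy the trifluoroacetyl member's barrier moves by +15.8 kcal/mol and the (methoxycarbonyl)methyl member's by +14.1 kcal/mol; the gap, the (methoxycarbonyl)methyl member's barrier less the trifluoroacetyl member's, goes from +15.0 kcal/mol to +13.3 kcal/mol: a move of 1.7 kcal/mol.

Over 189 counted pairs, made of 162 reactions of this class, 15.6 kcal/mol is the median size of a barrier's move and 0.5 kcal/mol that of a gap's; eight of ten gaps move by 1.0 kcal/mol or less; the order that is called in electronic energy, in 117 pairs, stands in free energy in 98, is turned round in none and is too close to call in 19; this pair is among those counted.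

When a further pair of the class is taken up, the estimate of the gap in free energy is the gap in electronic energy, to within 1.0 kcal/mol in eight cases of ten; against a gap's 0.5 kcal/mol, a barrier's own median move is 15.6 kcal/mol: twice as much or more; none of these numbers says how accurate the harmonic treatment is.

This pair's gap moves by 1.7 kcal/mol, beyond the allowance of 1.0 kcal/mol; the pair's order holds: the trifluoroacetyl member has the lower barrier in electronic energy and in free energy.

How often such an estimate holds was counted on some computed cases of the class; for further cases it may hold less often.

With the geometries unchanged, a better level, ωB97M-V/def2-TZVP, gives electronic barriers of 12.6 kcal/mol for the trifluoroacetyl member and 25.4 kcal/mol for the (methoxycarbonyl)methyl member.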